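Notes for later, on this step: `c1ccc([C:9]#[N+:4][CH2-:5])cc1.c1ccc([C:3]#[CH:1])nc1>>c1ccc([C:9]2=[N:4][CH2:5][CH:1]=[C:3]2c2ccccn2)cc1`.

The forecaster judged that the barrier would be set by the distortion of the linear ylide into a bent shape and by how well the frontier orbitals of the two molecules would overlap. As drawn, from left to right, this step is a 1,3-dipolar cycloaddition of a nitrile ylide to an alkyne. Naming the two: partner A is `[CH2-:5][N+:4]#[C:9]c1ccccc1`, which bears N4, C5 and C9, and partner B is `[CH:1]#[C:3]c1ccccn1`, which bears C1 and C3.

Reading the drawing, C5 is the bare methylene end of partner A, C9 carries the phenyl ring, and N4 links the two. The formal positive charge stands on N4 and the formal negative charge on C5. In partner B, C1 is the terminal alkyne carbon and C3 carries the pyridine ring. Two bonds form, C9-C3 and C5-C1. The drawn product carries a five-membered ring with one nitrogen in it.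

The forecaster reasoned that C5 would be the strongly nucleophilic end of the ylide and that C9 would be the weaker end, which is probably mistaken, since in such ylides the nitrile carbon, here C9, is usually the more nucleophilic end. It reasoned that the pyridine ring would draw electron density from the alkyne and that C1 would be the natural site of attack, since negative charge arriving on C3 could spread into the ring. The forecaster expected C5-C1 to lead and to be clearly shorter at the transition state than C9-C3. Having taken C9 for the weaker end, the forecaster argued that the trailing bond would suffer from a poorer electronic match between its two carbons. The forecaster assumed that a very reactive dipole would keep the electronic part of the barrier down and that uniting two molecules would add to the free-energy cost. The forecaster concluded that so reactive a dipole should reach the transition state early, with both new bonds still long.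

Now the energies. Unless something else is named, barriers are counted from the separated molecules and given in free energy (low modes after Grimme, 1 M), in the gas phase, at ωB97M-V/def2-TZVP//B3LYP-D3(BJ)/def2-SVP. On the geometries optimised at B3LYP-D3(BJ)/def2-SVP, the saddle point's and those of the minima on both sides, the barrier in free energy (low modes after Grimme, 1 M) above the separated molecules in the gas phase comes to 13.9 kcal/mol at B3LYP-D3(BJ)/def2-SVP, 15.6 kcal/mol at B3LYP-D3(BJ)/def2-TZVP, 17.0 kcal/mol at M06-2X/6-311+G(d,p), 14.4 kcal/mol at PBE0-D3(BJ)/def2-TZVP and 18.7 kcal/mol at ωB97M-V/def2-TZVP. The blind forecast of 17.0 kcal/mol for the barrier in free energy (low modes after Grimme, 1 M) above the separated molecules at ωB97M-V/def2-TZVP//B3LYP-D3(BJ)/def2-SVP in the gas phase was 1.7 kcal/mol too low, which counts as a hit. For the whole step, the calculation has a reaction energy that comes to -78.4 kcal/mol between the separate, relaxed molecules of the two sides, in free energy (low modes after Grimme, 1 M) at ωB97M-V/def2-TZVP//B3LYP-D3(BJ)/def2-SVP in the gas phase.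

What does reaching the saddle-point shapes cost each partner? The electronic distortion energy of partner B at B3LYP-D3(BJ)/def2-SVP in the gas phase, 4.6 kcal/mol, is smaller than that of partner A, 12.5 kcal/mol. Against that stands an electronic interaction energy of -15.4 kcal/mol between the two distorted partners at the transition state at B3LYP-D3(BJ)/def2-SVP in the gas phase.

On to the geometry. The saddle point has a single imaginary frequency of 344i cm-1. At the phenyl end the optimised structure has a C9-C3 distance of 2.57 Å at the transition state; the forecast of 2.55 Å for C9-C3 was 0.02 Å too short, which counts as a hit. At the methylene end there is a C5-C1 distance of 2.39 Å. The forecast of 2.25 Å for C5-C1 was 0.14 Å too short, which counts as a hit. For scale, the finished ring has a C9-C3 distance of 1.50 Å at the product end of the path and a C5-C1 distance of 1.50 Å.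

How far along is all this? Bond orders are Wiberg bond orders in the IAO basis and charges are IAO charges, at B3LYP-D3(BJ)/def2-SVP. Taking each molecule as a whole, partner A has given up 0.17 e of charge at the transition state, and partner B has taken up 0.17 e of charge at the transition state. The two new bonds show C9-C3 with a bond order of 0.12 at the transition state and C5-C1 with a bond order of 0.24. Put as progress, C9-C3 has made 12% of its change in bond order, and C5-C1 has made 24% of its change in bond order. On average the two forming bonds stand at 18% of their change in bond order. The blind forecast that the transition state would be early holds: the transition state is early.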